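In `C[C:5](C)([S@@+:2](c1ccco1)[CH2-:3])[CH3:7]>>c1coc([S:2][CH3:3])c1.C[C:5](C)=[CH2:7]` the bonds at stake are H7-C3, which has to be made, and H7-C7 and C5-S2, which have to be broken. The step drawn here, read from left to right, is an alpha',beta elimination of a free sulfonium ylide over five centres, the ylide carbon taking the beta hydrogen, giving an alkene and a sulfide. The reactant `[CH2-:3][S@+:2](c1ccco1)[C:5](C)(C)[CH3:7]` is neutral overall and carries two formal charges on bonded atoms: S2 bears the positive charge, and C3, a methylene carbon, bears the negative one. S2 is a stereocentre with three carbon substituents: C3, a furan ring attached through the ring carbon next to oxygen, and C5. C5 is the central carbon of a tert-butyl group, with two methyl groups and the methyl carbon C7 attached. H7 is one of the three hydrogens on C7. H7, C7, C5, S2 and C3 form a chain of five atoms in that sequence, and H7 moves from one end of it to the other. The products are the sulfide `[CH3:3][S:2]c1ccco1` and the alkene `[CH2:7]=[C:5](C)C`. In the sulfide, C3 is a methyl carbon holding the former H7, and S2 is uncharged with two carbon substituents. In the alkene, C7-C5 rises to a double bond and C7 is a methylene end. One level throughout, B3LYP-D3(BJ)/def2-SVP, gas phase, geometries and harmonic frequencies included; in this class one molecule passes through the saddle point; each barrier is taken from the reactant at its lowest located minimum. Zero-point energy is what a molecule's vibrations keep at absolute zero; a barrier takes in its change from starting point to saddle point. This step's barrier: 9.3 kcal/mol in electronic energy, 7.3 kcal/mol with zero-point energy; the correction is -2.0 kcal/mol. In the 62 steps counted for this class the median correction is -2.2 kcal/mol, four in five from -2.4 kcal/mol to -1.9 kcal/mol; this step's correction lies inside that range. Expect a further step's barrier with zero-point energy to be its electronic barrier less 2.2 kcal/mol, with a margin of 0.3 kcal/mol, as in at least four of five counted steps of the class. For this step the median correction gives 7.1 kcal/mol, the computed barrier 7.3 kcal/mol: a gap of 0.2 kcal/mol, inside the margin. B3LYP-D3(BJ)/def2-SVP puts this step's electronic barrier too low: on the same geometries ωB97M-V/def2-TZVP gives 19.0 kcal/mol.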